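`c1coc([C:9]2=[CH:4][C:3](=[O:1])[C:2](=[O:7])[O:6]2)c1`

Read the ring first. C2 carries O7 as a carbonyl oxygen, and it is bonded to C3 and to the ring oxygen O6. Next door, C3 carries O1 as a second carbonyl oxygen, so two carbonyl carbons sit side by side. C3 is also bonded to C4, the one ring carbon with a hydrogen on it. C4 is double-bonded to C9, and C9 holds both O6 and the furan ring.

As drawn: `c1coc([C:9]2=[CH:4][C:3](=[O:1])[C:2](=[O:7])[O:6]2)c1>>c1coc([C:9]([CH:4]=[C:3]=[O:1])=[O:6])c1.[C-:2]#[O+:7]`.

As drawn, from left to right, this step is a loss of carbon monoxide from a furan-2,3-dione to an alpha-oxoketene.

Two bonds break, O6-C2 and C2-C3, and no bond forms. C2 leaves with O7 as `[C-]#[O+]`. What stays behind is `[O:1]=[C:3]=[CH:4][C:9](=[O:6])c1ccco1`, where C3 sits between C4 and O1 in the ketene unit and O6 is a ketone oxygen on C9.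

What would one expect from this ring? The forecaster reasoned that C2-C3 would be the weak link, because the two adjacent carbonyl carbons should repel. The forecaster expected O6-C2 to be stronger, because lone-pair donation from O6 into the carbonyl should support it. C2-C3 should therefore lengthen first, and O6-C2 should follow. The forecaster judged the products to lie somewhat uphill, so the transition state should sit near the middle of the path. The forecaster inferred a barrier height from the warming it thought such a ring would need. One concerted stage should carry the whole change, with no hidden intermediate.

Now the path, from the reactant end. What follows is electronic energy at B3LYP-D3(BJ)/def2-SVP in the gas phase wherever nothing else is named, with each barrier counted from the minimum at the reactant end of the path. By bond order is meant the Wiberg bond order in the IAO basis.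

The bonds to look at are O6-C2 and C2-C3: at 1% of the stretch of the path in which the bonds change the electronic energy at B3LYP-D3(BJ)/def2-SVP in the gas phase is 5.0 kcal/mol above the minimum at the reactant end of the path, with O6-C2 at 1.47 Å (bond order 0.88), C2-C3 at 1.62 Å (0.83).

Where does the transition state lie? The transition state lies at 48% of the stretch of the path in which the bonds change. The blind forecast that the transition state would be central does not hold: judged by how far the bond changes have come, the transition state is late.

The climb to the transition state comes out as a 27.3 kcal/mol barrier in electronic energy above the minimum at the reactant end of the path at B3LYP-D3(BJ)/def2-SVP in the gas phase. Beside it stands a 26.8 kcal/mol barrier in electronic energy above the minimum at the reactant end of the path at ωB97M-V/def2-TZVP//B3LYP-D3(BJ)/def2-SVP in the gas phase. On the height of that climb, the blind forecast of 33.0 kcal/mol for the barrier in electronic energy above the minimum at the reactant end of the path at B3LYP-D3(BJ)/def2-SVP in the gas phase lies 5.7 kcal/mol over the calculated value.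

Do the bonds change together or one after the other? The blind forecast that C2-C3 would change before O6-C2 along the path does not hold: along the path O6-C2 changes before C2-C3. In numbers, O6-C2 is half changed at 27% of the stretch of the path in which the bonds change, and C2-C3 is half changed at 42% of that stretch.

The blind forecast that the path would run in one stage holds: along the path the bonds change in one stage.

Watch O6-C2 and C2-C3 once more: at 100% of the stretch of the path in which the bonds change the electronic energy at B3LYP-D3(BJ)/def2-SVP in the gas phase is 21.6 kcal/mol above the minimum at the reactant end of the path, with O6-C2 at 2.48 Å (bond order 0.07), C2-C3 at 2.72 Å (0.04).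

The point at 100% of that stretch is not the path's end: its energy stands 3.5 kcal/mol above the minimum at the product end of the path. The step carries a reaction energy of 18.1 kcal/mol in electronic energy between the minima at the two ends of the path at B3LYP-D3(BJ)/def2-SVP in the gas phase.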